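`[BH3-:9][NH3+:1].N#Cc1ccc([C:7](C(F)F)=[O:5])cc1>>[BH2:9][NH2:1].N#Cc1ccc([C@@H:7](C(F)F)[OH:5])cc1`

`[BH3-:9][NH3+:1].COc1cccc([C:7](C(F)F)=[O:5])c1>>[BH2:9][NH2:1].COc1cccc([C@H:7](C(F)F)[OH:5])c1`

The two reactions shown share their class: either one, taken from left to right as drawn, is a transfer of two hydrogens from an amine borane to a carbonyl group.

One group separates the two reactions: C7 bears a 4-cyanophenyl group in the 4-cyanophenyl member and a 3-methoxyphenyl group in the 3-methoxyphenyl member. In each member the left-hand side holds two molecules: the amine borane, in which B9 is bonded to N1, and a ketone, in which C7 also carries a difluoromethyl group and is doubly bonded to O5. The right-hand side also holds two molecules: a boron-nitrogen compound with two hydrogens on B9 and two on N1, and an alcohol, in which C7 carries the former H9 and O5 carries the former H1. Two bonds form in both members, H1-O5 and H9-C7. Two bonds break, H1-N1 and B9-H9. C7-O5 drops to a single bond. On the left-hand side B9 carries a formal negative charge and N1 a formal positive charge; on the right-hand side these formal charges are gone. The changed group stands on C7, an atom whose bonds change, on both sides of each reaction. Its ring carbon joined to C7 lies next to that atom. The cyano group lies further off, on the ring carbon opposite the one joined to C7. The methoxy group lies further off as well, with one ring carbon between its own ring carbon and the one joined to C7.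

Neither the kind of energy nor the level changes: each number is an electronic reaction energy at B3LYP-D3(BJ)/def2-SVP; right-hand side less left-hand side, taken between the separate, relaxed molecules of the two sides: that is either member's reaction energy; structures are not part of the comparison: reactants and products are the gas-phase ones in both media; lower means more negative or less positive, and a lower member is named only where the two differ by more than 1.0 kcal/mol.

The reaction energies in the gas phase are -23.9 kcal/mol (the 4-cyanophenyl member) and -22.0 kcal/mol (the 3-methoxyphenyl member): the 4-cyanophenyl member is lower in reaction energy by 1.9 kcal/mol.

In a conductor-like polarizable continuum model of toluene the reaction energy of the 4-cyanophenyl member is -18.7 kcal/mol and that of the 3-methoxyphenyl member -16.5 kcal/mol; the difference comes to 2.2 kcal/mol, and the lower value belongs to the 4-cyanophenyl member.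

On paper, the 3-methoxyphenyl member's reaction forwards and the 4-cyanophenyl member's backwards add up to an exchange, whose energy is the 3-methoxyphenyl member's reaction energy less the 4-cyanophenyl member's.

The step from the gas phase to the conductor-like model of toluene changes the reaction energy of the 4-cyanophenyl member by +5.2 kcal/mol and that of the 3-methoxyphenyl member by +5.5 kcal/mol; the difference reads +1.9 kcal/mol in the gas phase and +2.2 kcal/mol in the conductor-like model of toluene and so changes by 0.3 kcal/mol.

For 271 pairs from 249 reactions of the class, by size, reaction energies shift by 5.8 kcal/mol in the median and differences change by 0.4 kcal/mol; eight in ten differences change by no more than 0.7 kcal/mol; for the 198 pairs that can be ranked in the gas phase, the ranking in the conductor-like model of toluene is the same in 190, reversed in none and too close to call in 8; this pair was itself counted.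

For one more pair from the class, no correction is applied: the difference in the gas phase is taken over in the conductor-like model of toluene, and eight times out of ten that misses by 0.7 kcal/mol or less; the lower member stays the lower in 190 of 198 pairs that can be ranked; the 0.4 kcal/mol of a difference compares with 5.8 kcal/mol for a reaction energy on its own: at least double; the counts compare one setting with the other and give no verdict on the continuum model.

In this pair the difference changes by 0.3 kcal/mol, within the rule's 0.7 kcal/mol; the ranking is the same both times: the 4-cyanophenyl member lies lower in the gas phase and in the conductor-like model of toluene.

How often such an estimate holds was counted on some computed cases of the class; for further cases it may hold less often.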